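Student: If somebody sees only the drawn structures of this cycloaddition, how close can they come to its barrier and to the geometry of its transition state?

Start with what the forecaster had on the table. It saw the two drawn reactants, the drawn product, the list of bonds that change, and the method that was going to be used. It saw no energy, no length and no bond order. The whole step is `Br[C:1]([CH:6]=[CH2:2])=[CH2:7].c1csc([CH:9]=[O:4])c1>>Br[C:1]1=[CH:6][CH2:2][C@H:9](c2cccs2)[O:4][CH2:7]1`. To fix the names, partner A is `[CH2:2]=[CH:6][C:1](=[CH2:7])Br`, which bears C1, C2, C6 and C7, and partner B is `[O:4]=[CH:9]c1cccs1`, which bears O4 and C9. Reading the drawing, C2-C9 forms and C7-O4 forms, so a six-membered ring with one oxygen atom results. The bromine atom stands on C1, and the thienyl ring stands on C9.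

Now the reasoning. The forecaster thought that a carbonyl group would be a reluctant partner for a diene that carries no strong donor group. It reasoned that the bromine atom on C1 would pull electron density out of the diene, and it expected no help from it for the closure at oxygen. The cost of bringing two molecules together should, to the forecaster, come on top of that, and from these parts it guessed its barrier. For the geometry, the forecaster argued that the thienyl ring could spread out positive character building up on C9. It therefore expected the carbon-carbon contact to be the tighter of the two, and it expected the oxygen to stand clearly further from its carbon. The forecaster pictured one bond well along, the other still distant and the diene only partly reshaped toward the product, and from this it guessed a central transition state.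

Then the calculation, one item at a time. The reacting atoms form a ring of six atoms at the saddle point, in the endo arrangement, and the path runs in one stage. Take the carbon-carbon contact: the optimised structure has C2-C9 measuring 2.11 Å at the transition state, on its way to C2-C9 measuring 1.53 Å at the product end of the path. The blind forecast of 2.05 Å for C2-C9 at the transition state is 0.06 Å shorter than the calculated value and counts as a hit. At the other end of the diene the same structure shows C7-O4 measuring 1.92 Å, against C7-O4 measuring 1.41 Å at the product end of the path. For this carbon-oxygen distance, the blind forecast of 2.45 Å for C7-O4 at the transition state is 0.53 Å longer than the calculated value. The guess that the carbon-carbon contact would be the tighter of the two does not hold: the carbon-oxygen contact is the shorter.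

How far have the two bonds come? A word on the scales before the answer: the bond orders are of Wiberg's kind, in the IAO basis and the charges are IAO charges, at B3LYP-D3(BJ)/def2-SVP. On these scales C2-C9 stands at 43% of its change in bond order at the transition state, and C7-O4 stands at 45% of its change in bond order. The two bonds are thus more evenly advanced than the forecaster pictured. Across the pair, the two forming bonds have made 44% of their change in bond order on average. As to where the saddle point lies on the path, the blind forecast that the transition state would be central holds: the saddle point is central.

The energies come last, and they need their convention: unless something else is named, an energy here is a free energy (harmonic, 1 atm) at ωB97M-V/def2-TZVP on geometries from B3LYP-D3(BJ)/def2-SVP in the gas phase, and a barrier is counted from the separated molecules. The ring closure itself comes with a reaction energy of -5.0 kcal/mol in free energy (harmonic, 1 atm) between the separate, relaxed molecules of the two sides at ωB97M-V/def2-TZVP//B3LYP-D3(BJ)/def2-SVP in the gas phase. To see what the climb is made of in electronic energy, split it between the two molecules: the 28.4 kcal/mol of electronic energy to distort partner A, the 13.0 kcal/mol of electronic energy to distort partner B and the electronic interaction energy of -19.1 kcal/mol between them add up to the barrier of 22.3 kcal/mol in electronic energy above the separated molecules at B3LYP-D3(BJ)/def2-SVP in the gas phase. The height you asked about is a 42.8 kcal/mol barrier in free energy (harmonic, 1 atm) above the separated molecules at ωB97M-V/def2-TZVP//B3LYP-D3(BJ)/def2-SVP in the gas phase. The blind forecast of 32.0 kcal/mol for the barrier in free energy (harmonic, 1 atm) above the separated molecules at ωB97M-V/def2-TZVP//B3LYP-D3(BJ)/def2-SVP in the gas phase lies 10.8 kcal/mol under the calculated value.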